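Let us begin with what the forecaster had in front of it: the two structures, the list of bonds that change, the level and the medium. It had no number from the calculation, neither an energy nor a distance. We write the step on the board: `C/[N:4]=[C:2](C)/[CH:5]=[C:7](/C)[O:8][C:3](C)=O>>C[N:4](/[C:2](C)=[CH:5]\[C:7](C)=[O:8])[C:3](C)=O`.

The step drawn here, read from left to right, is a 1,5-shift of an acyl group from oxygen to nitrogen.

Let us walk along the reactant. N4 carries a methyl group and is double-bonded to C2. C2 carries a methyl group and is joined to C5, and C5 is double-bonded to C7. C7 carries a methyl group and O8, and O8 is bonded to C3, which bears a methyl group and a doubly bonded oxygen. On the other side of the arrow, N4-C3 forms and O8-C3 breaks. Along the chain, C2-C5 rises to a double bond and C7-O8 rises to a double bond. N4-C2 drops to a single bond, and C5-C7 drops to a single bond.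

The forecaster pictured a cyclic transfer of the acyl group with no intermediate. It reasoned that the imine nitrogen would be a reasonable nucleophile for attack on the carbonyl carbon C3. The forecaster argued that the enol oxygen should leave easily and that the new amide linkage should be more stable than the ester. The forecaster concluded that the constraints of the cycle should force both partial bonds to similar, stretched lengths. It judged that the transition state would be central. The forecaster estimated the barrier from other cyclic acyl transfers with no external base, and it expected the favourable energy balance to keep the height in check. Both partial bonds were expected to be stretched, with the forming N4-C3 bond the longer of the two.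

Now we turn to the calculation, and we need a convention for the energies on the board: barriers are counted from the reactant at its lowest located minimum; unless something else is named they are given in enthalpy, in the gas phase, at ωB97M-V/def2-TZVP//B3LYP-D3(BJ)/def2-SVP. Between the two ends of the step we write down a reaction energy of -9.0 kcal/mol in enthalpy between the separate, relaxed molecules of the two sides at ωB97M-V/def2-TZVP//B3LYP-D3(BJ)/def2-SVP in the gas phase. How high is the saddle point? The molecule has to pay a barrier of 7.3 kcal/mol in enthalpy above the reactant at its lowest located minimum at ωB97M-V/def2-TZVP//B3LYP-D3(BJ)/def2-SVP in the gas phase. The blind forecast of 23.0 kcal/mol for the barrier in enthalpy above the reactant at its lowest located minimum at ωB97M-V/def2-TZVP//B3LYP-D3(BJ)/def2-SVP in the gas phase came out 15.7 kcal/mol too high.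

Next we look at the two partial bonds. The optimised structure has an N4-C3 distance of 1.87 Å at the transition state. The forecast of 1.95 Å for N4-C3 came out 0.08 Å too long, which counts as a hit. The path ends with an N4-C3 distance of 1.39 Å at the product end of the path.

On the oxygen side, the path opens with an O8-C3 distance of 1.38 Å at the reactant end of the path. The saddle point has an O8-C3 distance of 1.54 Å at the transition state. The forecast of 1.85 Å for O8-C3 came out 0.31 Å too long.

Before we go on, we fix our terms: by bond order is meant the Wiberg bond order in the IAO basis, by charge the IAO charge, at B3LYP-D3(BJ)/def2-SVP. What moves at the saddle point? The structure has a single imaginary frequency of 297i cm-1. Of the stretching of the two forming and breaking bonds in the imaginary mode, N4-C3 makes up 82%. Of the stretching of the two forming and breaking bonds in the imaginary mode, O8-C3 makes up 18%.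

Where do the charges sit? On the nitrogen we have N4 with a charge of -0.31 e at the reactant end of the path and N4 with a charge of -0.21 e at the transition state. On the migrating carbon we have C3 with a charge of 0.55 e at the reactant end of the path and C3 with a charge of 0.51 e at the transition state. On the oxygen we have O8 with a charge of -0.33 e at the reactant end of the path and O8 with a charge of -0.36 e at the transition state.

How far have the bonds come? The two partial bonds show a bond order of 0.45 for N4-C3 and a bond order of 0.70 for O8-C3. Along the nitrogen end of the chain the structure has a bond order of 1.61 for N4-C2 and a bond order of 1.21 for C2-C5. Toward the oxygen end it has a bond order of 1.53 for C5-C7 and a bond order of 1.21 for C7-O8. N4-C3 stands at 38% of its change in bond order, and O8-C3 stands at 29% of its change in bond order. On average the two forming and breaking bonds stand at 33% of their change in bond order. Now the question of position along the path: the blind forecast that the transition state would be central does not hold: the transition state is early.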